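`C[B:7](C)[C@H:2]1[CH:4]=[CH:6][CH:9]=[C:5]1c1ccoc1`

Dimethylboryl group on C2, furan ring on C5, and C2 and C5 directly bonded to each other in one five-membered carbon ring: that much can be read straight off `C[B:7](C)[C@H:2]1[CH:4]=[CH:6][CH:9]=[C:5]1c1ccoc1>>C[B:7](C)[C@@:5]1(c2ccoc2)[CH:2]=[CH:4][CH:6]=[CH:9]1`.

As drawn, from left to right, this step is a [1,5]-sigmatropic shift of a boryl group around a cyclopentadiene ring.

Start with the reactant. The ring runs C2, C4, C6, C9, C5 and back to C2. C2 is its one saturated carbon, and it bears B7, one hydrogen and the ring neighbours C4 and C5; with four different substituents it is a stereocentre as drawn. B7 has three carbons on it, the two methyl groups and C2, so boron is three-coordinate in this drawing. The ring's two double bonds are C6-C4 and C5-C9, and a single bond joins C6 to C9. C4, C6 and C9 each carry one hydrogen. C5 carries the furan ring and no hydrogen. The furan is attached through a carbon that sits one atom away from the oxygen, with a further ring carbon between them. None of its atoms is labelled, and none of its bonds changes.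

Now the bonds. B7-C2 breaks and B7-C5 forms, so boron's ring partner is C5 in place of C2. In the same step, C5-C9 drops to a single bond and C6-C4 drops to a single bond, while C2-C4 rises to a double bond and C9-C6 rises to a double bond. That makes one bond formed, one broken and four ring bonds with a new order.

What is new in the product is C5 as the saturated ring carbon, bearing both B7 and the furan ring. C2 is now a double-bonded ring carbon that keeps its hydrogen. The two ring arms at C5 are identical, so C5 is achiral.

Both barriers count from the reactant at its lowest located minimum, at B3LYP-D3(BJ)/def2-SVP, with geometries and harmonic frequencies of that level, as an ideal gas at 298.15 K and 1 atm; in this class one molecule passes through the saddle point. A Gibbs free energy of activation adds to the electronic barrier the changes in zero-point energy, thermal enthalpy and, times minus the temperature, entropy. A correction of +1.2 kcal/mol leads from 10.0 kcal/mol in electronic energy to 11.2 kcal/mol in free energy. One molecule keeps its translation and nearly all its rotation: the entropy term alone comes to +1.8 kcal/mol. 46 reactions of the class are counted: their median correction is +0.8 kcal/mol, and four of five run from +0.3 kcal/mol to +1.2 kcal/mol; here it lies at the upper end of that range. Adding 0.8 kcal/mol to the electronic barrier of each of these reactions gave the one in free energy to within 0.5 kcal/mol in at least four cases in five: the margin to keep. Here: 10.0 kcal/mol plus 0.8 kcal/mol makes 10.8 kcal/mol, against 11.2 kcal/mol computed: 0.4 kcal/mol apart, inside the margin.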